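How high is the barrier for the step below, and how long is the forming bond at its transition state?

Start with the drawing: `c1(CS(=O)(=O)c2c(OC[CH:7]=[CH2:3])[c:5]ccc2)ccccc1>>O=S(c1c2OC[C@H:7]([CH2:3])[c:5]2ccc1)(Cc1ccccc1)=O`. In the reactant, C5 is the radical carbon of the benzene ring. The neighbouring ring carbon carries the ether oxygen, and the ring carbon beyond that one carries the sulfonyl group, which bears a benzyl group. Through a methylene the oxygen is joined to C7, which has a double bond to the terminal carbon C3. The new bond is C7-C5, and C3-C7 falls to a single bond. What happens here is a closure of a five-membered ring by an aryl radical onto an allyl group.

The forecaster reasoned that the in-plane radical orbital at C5 is highly reactive. It reasoned that the step trades a carbon-carbon pi bond for a much stronger bond to an aryl carbon. The forecaster judged that the short tether would let the alkene reach that orbital at a reasonable angle. It expected a free-energy penalty on top of the electronic barrier, because the allyl chain would lose rotational freedom on closing. The forecaster expected an early transition state with a long C7-C5 distance, pulled in slightly by the five-membered ring.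

Turn now to the transition state. The optimised structure shows C7-C5 at 2.31 Å in the transition structure. On that distance, the forecast of 2.32 Å for C7-C5 proved 0.01 Å too long. For the alkene bond the calculation pairs C3-C7 at 1.32 Å in the path's first minimum with C3-C7 of length 1.34 Å at the saddle point. The closed ring carries C7-C5 measuring 1.52 Å at the path's end, with C3-C7 of length 1.48 Å at the path's end.

Now the energies. For these, the measure is gas-phase free energy (Grimme's treatment of low modes, 298 K, 1 atm), from the minimum at the start of the path. The neural network potential OrbMol v2 gave the structures and energies. The calculation returns a 2.0 kcal/mol barrier. The blind guess of 6.5 kcal/mol for the barrier was 4.5 kcal/mol too high. For the step as a whole there is a reaction energy that comes to -34.3 kcal/mol from one end of the path to the other. The path was traced from one starting conformer. The potential mimics ωB97M-V with def2-TZVPD.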